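Groups at the reacting atoms first, straight off the drawing: `CO[C-:3]([CH:5]=[CH2:2])[N+:6]#[C:9]C>>CO[C:3]1=[CH:5][CH2:2][C:9](C)=[N:6]1`.

The step drawn here, read from left to right, is a 1,5-electrocyclisation of a C-vinyl nitrile ylide.

C3 carries the formal negative charge, a methoxy group and a vinyl group, made up of C5 and its methylene end C2. N6 stands between C3 and C9, with the formal positive charge and a triple bond to C9, and C9 bears a methyl group. C9-C2 forms, the one new bond of the step. C5-C2 drops to a single bond and C3-C5 rises to a double bond. The product is an uncharged five-membered ring of C3, C5, C2, C9 and N6, with C2 now a methylene between C5 and C9, and C9 now double-bonded to N6.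

One level throughout, B3LYP-D3(BJ)/def2-SVP, gas phase, geometries and harmonic frequencies included; in this class one molecule passes through the saddle point; each barrier is taken from the reactant at its lowest located minimum. At absolute zero the vibrations still hold energy, the zero-point energy; its change up to the saddle point corrects the electronic barrier. In electronic energy the barrier is 10.1 kcal/mol, with zero-point energy 9.8 kcal/mol: this step's correction comes to -0.3 kcal/mol. Over 73 counted steps of the class: a median correction of -0.5 kcal/mol, -0.6 kcal/mol to -0.3 kcal/mol for four in five; this step's correction lies at the upper end of that range. To estimate a further step of this class, take 0.5 kcal/mol off its electronic barrier and expect to be within 0.2 kcal/mol, as for at least four in five counted steps. Here: 10.1 kcal/mol less 0.5 kcal/mol leaves 9.6 kcal/mol, against 9.8 kcal/mol computed: 0.2 kcal/mol apart, inside the margin.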